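Start with what you can see on the page. You have `[N-:4]=[N+:3]=[O:9]` and `N#CCOC(=O)[CH:8]=[CH2:1]`. In the three-atom molecule, N4 is the terminal nitrogen and carries the formal negative charge, N3 in the middle carries the formal positive charge, and O9 sits at the other end. In the alkene, C1 is a bare methylene end of the double bond, and C8 is the carbon that bears the ester group. The cyano group stands at the end of the alkoxy chain of that ester.

What can these two molecules do? N4 and O9 each take a carbon, and a ring of five atoms closes. C1 and C8 differ, N4 and O9 differ, and that leaves you two pairings. On the substituted carbon at nitrogen path, N4-C8 and O9-C1 form. Its product is `N#CCOC(=O)[C@H:8]1[CH2:1][O:9][N:3]=[N:4]1`. On the substituted carbon at oxygen path, O9-C8 and N4-C1 form. Its product is `N#CCOC(=O)[C@H:8]1[CH2:1][N:4]=[N:3][O:9]1`. On either path C1-C8 drops to a single bond and O9-N3 drops to a single bond.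

Which pairing would you bet on from the structures alone? The forecaster reasoned that N4 would be the nucleophilic end (probably a mistake, as in nitrous oxide that end is usually the oxygen) and that C1 would be the electrophilic site. It thought that pairing N4 with C1 would suit the polarity it had assumed and that the partial charge left on C8 would spread into the carbonyl. The forecaster argued that the other pairing would fight that polarity. The forecaster expected that the substituted carbon at oxygen path would have the lower barrier, and it guessed a definite size for the gap.

Barriers are counted from the separated molecules; unless something else is named they are given in electronic energy, in the gas phase, at ωB97M-V/def2-TZVP//B3LYP-D3(BJ)/def2-SVP. As for the order of the two paths, the blind forecast that the substituted carbon at oxygen path would have the lower barrier does not hold: the barrier in electronic energy above the separated molecules at ωB97M-V/def2-TZVP//B3LYP-D3(BJ)/def2-SVP in the gas phase on the substituted carbon at oxygen path, 28.8 kcal/mol, is higher than that on the substituted carbon at nitrogen path, 27.6 kcal/mol. The blind forecast of 3.0 kcal/mol for the gap by which the substituted carbon at oxygen path would lie below the other, both barriers taken in electronic energy above the separated molecules at ωB97M-V/def2-TZVP//B3LYP-D3(BJ)/def2-SVP in the gas phase, came out 4.2 kcal/mol too large.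

How do the saddle points look? In both transition states the ester carbonyl group is s-cis to the reacting double bond beside it, and in each the reacting atoms form a ring of five atoms. How far have the new bonds come? For that you need a measure: bond orders are Wiberg bond orders in the IAO basis, at B3LYP-D3(BJ)/def2-SVP.

Take the substituted carbon at nitrogen path. Its saddle point shows lengths of 1.96 Å for O9-C1 and 2.06 Å for N4-C8 at the transition state of the substituted carbon at nitrogen path, and a synchronicity of 0.98 at the transition state of the substituted carbon at nitrogen path. On average the two forming bonds stand at 44% of their change in bond order at the transition state of the substituted carbon at nitrogen path. At the transition state of the substituted carbon at nitrogen path, O9-C1 and N4-C8 are about equally far along.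

Now turn to the substituted carbon at oxygen path, where the optimised structure has lengths of 2.11 Å for O9-C8 and 1.90 Å for N4-C1 at the transition state of the substituted carbon at oxygen path, and a synchronicity of 0.80 at the transition state of the substituted carbon at oxygen path. On average the two forming bonds stand at 43% of their change in bond order at the transition state of the substituted carbon at oxygen path. Compare the two new bonds on this path, and at the transition state of the substituted carbon at oxygen path, O9-C8 is less advanced than N4-C1.

Now put the two paths next to each other. The barrier in electronic energy above the separated molecules at ωB97M-V/def2-TZVP//B3LYP-D3(BJ)/def2-SVP in the gas phase of the substituted carbon at oxygen path lies 1.2 kcal/mol above that of the substituted carbon at nitrogen path. On these barriers, the substituted carbon at nitrogen path is favoured over the substituted carbon at oxygen path, of the paths computed.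

What sets the two transition states apart? Start with how far each has come: the mean share of their change in bond order that the two forming bonds have made at the transition state of the substituted carbon at nitrogen path, 44%, and that at the transition state of the substituted carbon at oxygen path, 43%, are about the same. Then take the balance between the two new bonds: the synchronicity at the transition state of the substituted carbon at oxygen path, 0.80, is smaller than that at the transition state of the substituted carbon at nitrogen path, 0.98. And their place along the path? The transition state is central in both paths.

What about the products? The reaction energy in electronic energy between the separate, relaxed molecules of the two sides at ωB97M-V/def2-TZVP//B3LYP-D3(BJ)/def2-SVP in the gas phase on the substituted carbon at nitrogen path, -6.7 kcal/mol, and that on the substituted carbon at oxygen path, -7.5 kcal/mol, are about the same. And the level used for the geometries? The barrier in electronic energy above the separated molecules at B3LYP-D3(BJ)/def2-SVP in the gas phase on the substituted carbon at nitrogen path, 23.3 kcal/mol, and that on the substituted carbon at oxygen path, 23.5 kcal/mol, are about the same.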